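Let us put both reactants on the board and read them as drawn. The methyl member is `C[C:6]1=[C:5](C)N[CH2:2][C:3]1=O`, the hydrogen member is `C[C:5]1=[CH:6][C:3](=O)[CH2:2]N1`. Each is a five-membered ring that holds a nitrogen, the methylene carbon C2, the carbonyl carbon C3, and the two carbons of the ring double bond, C5 and C6. C5 carries a methyl group in both. The one thing we change is the group on C6: a methyl group or a hydrogen.

Where does C6 sit among the reacting atoms? Between the reactant and the product, C2-C3 breaks and C2-C5 forms. The product, written for the methyl member as `C[C:6](=[C:3]=O)[C:5]1(C)N[CH2:2]1`, has a three-membered ring of C2, C5 and nitrogen, with a ketene unit hanging from C5. C6 belongs to neither of these two bonds. It is the neighbour of both C3 and C5, and it closes the ring of four reacting atoms at the saddle point. In the drawn structures C5-C6 drops to a single bond and C3-C6 rises to a double bond.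

What would one say from the structures alone? The forecaster reasoned that an alkyl group on the terminal carbon of a forming ketene should stabilise both the product and a product-like transition state. It thought that the same group would soften the loss of conjugation in the ring. Against this the forecaster pictured a cost from two methyl groups standing side by side on C5 and C6, and it judged that the electronic help would outweigh that cost. The methyl member was expected to have the easier climb.

Now we need energies, and a convention for them: barriers are counted from the reactant as the data set optimised it on its own; unless something else is named they are given in electronic energy, in the gas phase, at B3LYP-D3/TZVP. The energies are the RGD1 data set's own, at B3LYP-D3/TZVP; the set assigned each saddle point to its reaction with a trained classifier and reports no path followed from any of them at a DFT level; bond orders and charges are ours, at B3LYP-D3(BJ)/def2-SVP on the data set's geometries. For the two members the calculation gives that the barrier in electronic energy at B3LYP-D3/TZVP in the gas phase (above the reactant as the data set optimised it on its own) of the methyl member lies 1.2 kcal/mol above that of the hydrogen member. On which member sits where: the blind forecast that the methyl member would have the lower barrier does not hold: the barrier in electronic energy at B3LYP-D3/TZVP in the gas phase (above the reactant as the data set optimised it on its own) for the methyl member, 85.4 kcal/mol, is higher than that for the hydrogen member, 84.2 kcal/mol. On the size of the gap: the blind forecast of 2.0 kcal/mol for the gap by which the methyl member would lie below the other, both barriers taken in electronic energy at B3LYP-D3/TZVP in the gas phase (above the reactant as the data set optimised it on its own), came out 3.2 kcal/mol too large.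

Next we compare the products' energies, where the calculation gives that the reaction energy in electronic energy at B3LYP-D3/TZVP in the gas phase (between the molecules of the two sides, each as the data set optimised it on its own) for the hydrogen member, 42.0 kcal/mol, is lower than that for the methyl member, 44.9 kcal/mol. At this level, and counted from the reactant, the forecaster's guess that the methyl group would stabilise the product does not hold.

Then the two saddle points, side by side. A word on the yardstick: the bond orders are of Wiberg's kind, in the IAO basis, at B3LYP-D3(BJ)/def2-SVP on the data set's geometries. According to the calculation, the transition state is late in both members. The changed group stands next to C3, and the bond we ask about here is C2-C3. The calculation gives that the share of its change in bond order that C2-C3 has made at the transition state of the methyl member, 74%, is smaller than that at the transition state of the hydrogen member, 84%. Within the hydrogen member, C2-C3 is further along than C2-C5 at the transition state of the hydrogen member. For the average over the forming and the breaking bond, the calculation gives that the mean share of their change in bond order that the two forming and breaking bonds have made at the transition state of the methyl member, 63%, is smaller than that at the transition state of the hydrogen member, 69%. For the remaining quantities, the two members are about the same in the share of its change in bond order that C2-C5 has made and the synchronicity, all at the transition state.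

How does the share of change in C2-C3 go with the barrier in this pair?

In this pair the lower barrier in electronic energy at B3LYP-D3/TZVP in the gas phase goes with the larger share of its change in bond order that C2-C3 has made at the transition state.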